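`[RhH:3]<-1(<-[CH:4](C[C@@]2(C)C(=O)[C@H](SC2=O)C)=[CH2:1]1)(<-[C-]#[O+])(<-[C-]#[O+])<-[P:5](C(C)C)(C(C)C)C(C)C`

On both sides of this step, Rh3 keeps the ligands that take no part, and the sulfur ring on the chain at C4 comes through untouched. You asked what changes, and the drawing answers it: `[RhH:3]<-1(<-[CH:4](C[C@@]2(C)C(=O)[C@H](SC2=O)C)=[CH2:1]1)(<-[C-]#[O+])(<-[C-]#[O+])<-[P:5](C(C)C)(C(C)C)C(C)C>>[Rh:3](<-[C-]#[O+])(<-[C-]#[O+])(<-[P:5](C(C)C)(C(C)C)C(C)C)[C@H:4](C[C@@]1(C(S[C@H](C)C1=O)=O)C)[CH3:1]`

What happens here is a hydride shift from rhodium to the end carbon of a bound alkene. By the drawing, C1-H3 forms, and Rh3-H3 and Rh3-C1 break. The ligands of Rh3 at the start include triisopropylphosphine and two carbon monoxide ligands. H3 and the side-on alkene C4-C1 fill the remaining places on the metal. Both geometries and energies were produced by a neural network potential, OrbMol v2.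

A forecaster was given the drawing, the type of step and a note on the start, and no number. The forecaster saw a crowded, saturated metal and reasoned that losing the alkene hold would cost energy, repaid by the strong new bond at C1 and by crowding eased as the coordination number fell. The carbon monoxide ligands, as strong acceptors, seemed to loosen the hydride and keep the alkene weakly bound, which favoured a modest barrier. The alkene still had to swing toward Rh3-H3, and the phosphine and the chain on C4 made that swing uncomfortable, adding a little. Placing the metal on the substituted carbon C4 put a secondary alkyl beside the isopropyl groups, and the forecaster judged that strain would lift both the saddle point and the product above the linear path. A weak contact from the new methyl group or the ring carbonyl might help the unsaturated product, which made the step look only mildly downhill. The saddle point looked early to central, with H3 still near the metal and the new bond still long.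

Take the energies first. OrbMol v2 imitates ωB97M-V/def2-TZVPD; a small network taught at this level on like steps corrected its electronic energies. At the start the alkene lies across the line from Rh3 to H3, so its turn is part of the climb. Barriers count from the starting form, in gas-phase electronic energy. The step climbs over an activation barrier of 11.7 kcal/mol. The barrier is that of a single initial conformer. The guess for the barrier, 13.0 kcal/mol, ended up 1.3 kcal/mol too high. Counted from the start, the final form is 6.8 kcal/mol lower. The step also carries an activation barrier of 18.5 kcal/mol for the way back. On the end minus the start the forecaster offered -3.0 kcal/mol, which is 3.8 kcal/mol too high.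

Now follow H3 along the path. Rh3-H3 goes from 1.56 Å in the starting form to 1.62 Å at the top of the barrier. On Rh3-H3 in the transition state the forecaster said 1.63 Å, which is 0.01 Å too long. Turn next to C1, the atom receiving it. At the top of the barrier C1-H3 is 1.63 Å, in the final form 1.09 Å. The guess for C1-H3 at the transition state, 1.72 Å, ended up 0.09 Å too long. The metal's hold on the alkene changes alongside. At the top of the barrier Rh3-C1 is 2.27 Å. C4-C1 runs from 1.40 Å through 1.42 Å at the top of the barrier to 1.54 Å. Rh3-C4 is 2.16 Å at the top of the barrier. Rh3-P5 runs from 2.41 Å in the starting form to 2.34 Å at the top of the barrier. Rh3, H3, C1 and C4 make the closed loop of the shift, and its corners read as follows. The angle C4-Rh3-H3 measures 79° at the top of the barrier, and the angle Rh3-H3-C1 measures 89° at the top of the barrier.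

Two limits belong with these figures. The electronic energies hold no zero-point energy, while a hydrogen moves in this step. Forms with the ligands rearranged were not computed. The other steps of the cycle were left out.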